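`C[CH2:5][OH:1].FC(F)(F)[C:2](C1OCCO1)=[O:4]>>C[CH:5]=[O:1].FC(F)(F)[C@H:2](C1OCCO1)[OH:4]`

`C[CH2:5][OH:1].FC(F)(F)[C:2](c1ccoc1)=[O:4]>>C[CH:5]=[O:1].FC(F)(F)[C@H:2](c1ccoc1)[OH:4]`

Read from left to right, both reactions drawn here are of one class: each is an uncatalysed transfer of two hydrogens from an alcohol to a carbonyl group.

Same in the 1,3-dioxolan-2-yl member and the 3-furyl member: the alcohol is ethanol, `C[CH2:5][OH:1]`, and its partner is a ketone with a trifluoromethyl group on the carbonyl carbon C2. Ethanol brings C5, the carbon bearing oxygen O1, with H5 on C5 and H1 on O1. The ketone brings C2 and its carbonyl oxygen O4. In both members, H5-C2 and H1-O4 form, while H5-C5 and O1-H1 break. C5-O1 rises to a double bond and C2-O4 drops to a single bond.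

The one change is the other group on C2, bonded directly to that reacting atom. In the 1,3-dioxolan-2-yl member it is a saturated five-membered ring with two oxygens, attached through the ring carbon between them. In the 3-furyl member it is a furan ring, five-membered with one oxygen, attached through a ring carbon that has no bond to that oxygen.

Ethanol ends up as acetaldehyde, `CC=O`. The ketones end up as secondary alcohols: `O[C@@H](C1OCCO1)C(F)(F)F` in the 1,3-dioxolan-2-yl member and `O[C@@H](c1ccoc1)C(F)(F)F` in the 3-furyl member.

Every barrier below is an electronic energy at B3LYP-D3(BJ)/def2-SVP; each structure is the one optimised in the gas phase, and the solvent model is laid on it by a single point; a barrier means, for both members, the height above the separated molecules; two barriers that lie 1.0 kcal/mol or less apart count as too close to call.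

In the gas phase one finds a barrier of 10.0 kcal/mol for the 1,3-dioxolan-2-yl member and of 18.4 kcal/mol for the 3-furyl member; the gap is 8.4 kcal/mol, and the lower barrier is the 1,3-dioxolan-2-yl member's.

The 1,3-dioxolan-2-yl member's barrier stands at 12.3 kcal/mol and the 3-furyl member's at 20.9 kcal/mol in a conductor-like polarizable continuum model of acetonitrile; between the two lies a gap of 8.6 kcal/mol, the 1,3-dioxolan-2-yl member being the lower.

From the gas phase to the conductor-like model of acetonitrile the 1,3-dioxolan-2-yl member's barrier moves by +2.3 kcal/mol and the 3-furyl member's by +2.5 kcal/mol; the gap, the 3-furyl member's barrier less the 1,3-dioxolan-2-yl member's, goes from +8.4 kcal/mol to +8.6 kcal/mol: a move of 0.2 kcal/mol.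

Taking the counted pairs of the class together, 250 pairs of 226 reactions, 2.4 kcal/mol is the median size of a barrier's move and 0.4 kcal/mol that of a gap's; eight of ten gaps move by 0.9 kcal/mol or less; the order that is called in the gas phase, in 136 pairs, stands in the conductor-like model of acetonitrile in 111, is turned round in none and is too close to call in 25; this pair is one of those counted.

Turning to a further pair of the class, the estimate of the gap in the conductor-like model of acetonitrile is the gap in the gas phase, to within 0.9 kcal/mol in eight cases of ten; against a gap's 0.4 kcal/mol, a barrier's own median move is 2.4 kcal/mol: twice as much or more; these numbers are on the change of medium alone, not on how true the continuum model is.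

The gap of this pair moves by 0.2 kcal/mol, which lies within the 0.9 kcal/mol of eight in ten; and the order stands: the lower barrier is the 1,3-dioxolan-2-yl member's in the gas phase and in the conductor-like model of acetonitrile.

How often such an estimate holds was counted on some computed cases of the class; for further cases it may hold less often.

Outside that comparison, on the same geometries, the more reliable ωB97M-V/def2-TZVP gives gas-phase barriers of 20.1 kcal/mol for the 1,3-dioxolan-2-yl member and 27.4 kcal/mol for the 3-furyl member.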